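`C[n:4]1[n:6][n:8][c:7](-c2ccccc2F)[n:9]1`

A methyl group sits on N4 and an ortho-fluorophenyl group sits on C7 of the reactant `C[n:4]1[n:6][n:8][c:7](-c2ccccc2F)[n:9]1`. The step as drawn is `C[n:4]1[n:6][n:8][c:7](-c2ccccc2F)[n:9]1>>C[N-:4][N+:9]#[C:7]c1ccccc1F.[N:6]#[N:8]`. As drawn, from left to right, this step is a loss of dinitrogen from a 2-substituted tetrazole to a nitrile imine. The reactant ring has five atoms: four nitrogens and one carbon. Within it, N4 is bonded to N6 and N9, C7 is bonded to N8 and N9, and N6 is bonded to N8. Neither N6 nor N8 carries a substituent in the reactant, and the fluorine stands on the aryl carbon next to the one attached to C7. The two bonds that break are C7-N8 and N4-N6. Their loss frees the pair N6 and N8 as the separate molecule `[N:6]#[N:8]`, dinitrogen, in which N6-N8 is drawn as a triple bond. The other product, `C[N-:4][N+:9]#[C:7]c1ccccc1F`, is an open chain of C7, N9 and N4. In this chain, C7-N9 is drawn as a triple bond. N9 bears a formal positive charge and no substituent, while N4 bears a formal negative charge and the methyl group. The reactant is drawn with no formal charges. No bond on the product side joins two atoms that were unbonded in the reactant. Both levels are run on one set of geometries, from B3LYP-D3(BJ)/def2-SVP; each reaction energy is taken between the separate, relaxed molecules of the two sides; electronic energies in the gas phase are used throughout. From B3LYP/def2-SVP to B3LYP-D3(BJ)/def2-SVP this step's reaction energy goes from 22.2 kcal/mol to 25.8 kcal/mol; that is a shift of +3.6 kcal/mol. For this class (274 counted steps), shifts run from +2.9 kcal/mol to +4.3 kcal/mol in eight cases of ten, with a median of +3.6 kcal/mol; among those counted, this step lies inside that span. For a further step of this class, the reaction energy at B3LYP-D3(BJ)/def2-SVP is estimated as the one at B3LYP/def2-SVP plus 3.6 kcal/mol, with a margin of 0.7 kcal/mol (how far the span above reaches from its median); it is the shift's spread that the margin measures: how near either level comes to the true value is another matter. Worked on this step, 22.2 kcal/mol plus 3.6 kcal/mol makes 25.8 kcal/mol: the value at B3LYP-D3(BJ)/def2-SVP, to the tenth.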